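I start with what the forecaster could see. It had the two drawn structures, the list of bonds that change, the level and the medium. It had no energy, no length and no bond order from the calculation. I put myself in the same place and read the drawing.

The reactant is `CCOC(=O)[C@:3](C)([CH2:6][CH:5]=[CH2:2])[CH:1]=[CH2:4]`. C3 is a quaternary carbon. It carries a methyl group, an ethyl ester group, a vinyl arm and an allyl arm. The vinyl arm runs from C1 to C4. The allyl arm runs from C6 through C5 to C2. I count the chain C4, C1, C3, C6, C5, C2. That is six atoms with a double bond at each end. The product is `CCOC(=O)/[C:3](C)=[CH:1]\[CH2:4][CH2:2][CH:5]=[CH2:6]`.

Now the bonds. C6-C3 breaks. C2-C4 forms. C3-C1 rises to a double bond, and C5-C6 rises to a double bond. C1-C4 drops to a single bond, and C2-C5 drops to a single bond. At the transition state the reacting atoms form a ring of six atoms, in a chair shape, with the ester carbonyl group s-cis to the developing C3-C1 double bond.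

Next, the forecast. The forecaster reasoned that the ester group on C3 could conjugate with the developing C3-C1 double bond. It reasoned that the ester group could stabilise whatever radical or anionic character builds up on C3 as C6-C3 stretches. It expected this to pull the barrier below that of a diene without substituents. The forecaster thought that the product would gain a conjugated ester and would give up its quaternary carbon. It expected a step that runs downhill, and it expected this to take something further off the barrier. On the lengths, the forecaster argued that the help at C3 should let the breaking bond stretch beyond the forming one. It thought the release of energy would keep the forming bond from getting too short. Weighing both pulls, the forecaster judged that the transition state would be central.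

I commit to that account and turn to the calculation. Geometry comes before energy. At the saddle point the optimised structure has C2-C4 measuring 2.21 Å at the transition state. On this forming bond, the forecast of 2.08 Å for C2-C4 came out 0.13 Å too short, which counts as a hit. I move to the other end of the ring. The same structure shows C6-C3 measuring 2.14 Å. The forecast of 2.22 Å for C6-C3 came out 0.08 Å too long, which counts as a hit. But the guess that the breaking bond would stretch beyond the forming one does not hold: the forming bond is the longer.

Lengths tell me where the atoms stand. How far has each bond changed? I need a convention for that: by bond order is meant the Wiberg bond order in the IAO basis, by charge the IAO charge, at B3LYP-D3(BJ)/def2-SVP. The computed values are a C2-C4 bond order of 0.37 at the transition state and a C6-C3 bond order of 0.42. In terms of progress, C2-C4 has made 38% of its change in bond order, and C6-C3 has made 56% of its change in bond order. For the pair, the two forming and breaking bonds have made 47% of their change in bond order on average. As to where the saddle point lies along the path, the blind forecast that the transition state would be central holds: this is a central transition state.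

One more check on the course of the path: the path has a single stage.

Now the energies. The convention comes once: barriers are counted from the minimum at the reactant end of the path; unless something else is named they are given in free energy (harmonic, 1 M), in the gas phase, at ωB97M-V/def2-TZVP//B3LYP-D3(BJ)/def2-SVP. I take the balance between the two ends of the path. The calculation arrives at a reaction energy in free energy (harmonic, 1 M) between the minima at the two ends of the path at ωB97M-V/def2-TZVP//B3LYP-D3(BJ)/def2-SVP in the gas phase that comes to -3.7 kcal/mol. What remains is the height of the climb. For this rearrangement the calculation finds a barrier of 34.5 kcal/mol in free energy (harmonic, 1 M) above the minimum at the reactant end of the path at ωB97M-V/def2-TZVP//B3LYP-D3(BJ)/def2-SVP in the gas phase. Set against that number, the blind forecast of 29.0 kcal/mol for the barrier in free energy (harmonic, 1 M) above the minimum at the reactant end of the path at ωB97M-V/def2-TZVP//B3LYP-D3(BJ)/def2-SVP in the gas phase came out 5.5 kcal/mol too low.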